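`[Pd:3]([Cl:4])([C@H:1]([CH2:5]c1sc(Cl)c(/C(=N/O)CSc2c(cccc2)C)c1)C(OC)=O)<-[C:6]1N(C=CN1c1c(C)cc(C)cc1C)c1c(C)cc(C)cc1C`

The alkyl carbon C1 sits on Pd3 and carries a methyl ester and C5, and C5 in turn bears a thiophene ring with a chlorine. That ring also bears an oxime carbon, which leads through a methylene and a sulfur to a tolyl ring, all of it away from the metal: `[Pd:3]([Cl:4])([C@H:1]([CH2:5]c1sc(Cl)c(/C(=N/O)CSc2c(cccc2)C)c1)C(OC)=O)<-[C:6]1N(C=CN1c1c(C)cc(C)cc1C)c1c(C)cc(C)cc1C>>[PdH:3]<-1(<-[C:6]2N(C=CN2c2c(cc(cc2C)C)C)c2c(cc(cc2C)C)C)(<-[CH:5](c2cc(/C(=N/O)CSc3c(C)cccc3)c(s2)Cl)=[CH:1]1C(OC)=O)[Cl:4]`. In kind, the step is a beta-hydride elimination at palladium. The ligands of Pd3 at the start include a dimesityl imidazolylidene carbene and chloride. OrbMol v2 (a neural network potential) produced the structures and energies. In the drawing Pd3-H5 forms while C5-H5 breaks; C5 joins Pd3 as part of the bound alkene. It is not drawn, but at the start H5 and C5 are already held by Pd3, an agostic contact.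

A blind forecaster, given the kind of step, the drawing and a short note on the start but no number, judged that the costly opening of a coordination site had already been paid, leaving only a short slide of H5 from C5 onto Pd3 and a small barrier. It took C1 opposite the carbene C6 as a pairing of two strong donors that strained the start, and it saw that pairing relieved once C1 became part of an olefin and the hydride sat opposite the weak chloride. The ester made the new olefin a good acceptor of back-donation and the thienyl ring conjugated with the forming double bond, both in the product's favour. Against this it weighed a firm Pd3-C1 bond and the trade of a carbon-hydrogen bond and a metal-carbon sigma bond for a weaker metal-hydride bond and an olefin hold, and it settled on a step near thermoneutral, slightly uphill. The mesityl groups, it reasoned, twisted away and added little, though the substituted olefin was somewhat crowded, which leaned the same way. It placed the saddle late, with Pd3-H5 almost a full hydride bond and C5-H5 well stretched.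

The earlier and later steps of the cycle were not calculated. At the start C1 stands across Pd3 from C6, at the end the former H5 from Cl4, and no rearranged form was computed. OrbMol v2 imitates ωB97M-V/def2-TZVPD; a small network taught at that level on like steps corrected its electronic energies. Electronic energies contain no zero-point energy, while a hydrogen moves in this step. The zero is the first minimum, with gas-phase electronic energy. The calculation returns a barrier of 3.9 kcal/mol. The barrier is that of a single starting conformer. On the barrier the forecaster gave 4.5 kcal/mol, which is 0.6 kcal/mol too high. Counted from the start, the final form is 8.2 kcal/mol lower, and the guess for end minus start, 2.0 kcal/mol, lay 10.2 kcal/mol too high. At the end the two groups on the bound alkene stand on opposite sides of the double bond.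

Two distances carry the transfer of the hydrogen. C5-H5 is 1.22 Å in the starting form and 1.67 Å at the top of the barrier, and on C5-H5 in the transition state the forecaster gave 1.50 Å, which is 0.17 Å too short. At the top of the barrier Pd3-H5 is 1.55 Å, in the final form 1.53 Å, and for Pd3-H5 at the transition state the guess came to 1.61 Å, 0.06 Å too long. The remaining frame around the metal reads as follows. In the starting form Pd3-C5 is 2.26 Å, at the top of the barrier 2.21 Å. Pd3-C1 is 2.05 Å in the starting form, 2.15 Å at the top of the barrier and 2.28 Å in the final form. C1-C5 is 1.48 Å in the starting form, 1.41 Å at the top of the barrier and 1.37 Å in the final form. In the starting form Pd3-C6 is 2.07 Å, at the top of the barrier 2.03 Å, in the final form 1.99 Å. At the top of the barrier Pd3-Cl4 comes to 2.36 Å; it is 2.31 Å in the starting form and 2.43 Å in the final form.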